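`[CoH:1]<-1(<-[C-]#[O+])(<-[CH2:2]=[CH:5]1[C@](C)(O)C/C=C/[C@]1(CC[C@@H]([C@](CC(=O)C=C(C)C)(O)C)O1)C)(<-[P:3](C)(C)C)<-[C-]#[O+]`

Next to the metal Co1 sit the hydrogen H1 and the alkene C2-C5, a terminal vinyl group whose carbon C5 carries a tertiary alcohol carbon. The chain beyond that carbon leads to a tetrahydrofuran ring and ends in an unsaturated ketone. The whole step reads `[CoH:1]<-1(<-[C-]#[O+])(<-[CH2:2]=[CH:5]1[C@](C)(O)C/C=C/[C@]1(CC[C@@H]([C@](CC(=O)C=C(C)C)(O)C)O1)C)(<-[P:3](C)(C)C)<-[C-]#[O+]>>[Co:1](<-[C-]#[O+])(<-[P:3](C)(C)C)([C@@H:5]([C@](O)(C/C=C/[C@]1(C)O[C@@H](CC1)[C@@](C)(O)CC(C=C(C)C)=O)C)[CH3:2])<-[C-]#[O+]`. As drawn, the step is an insertion of an alkene into a cobalt-hydrogen bond that gives the branched alkyl. The ligands on Co1 at the start include trimethylphosphine and two carbon monoxide ligands. At the end the drawing bonds Co1 to C5 alone, and C2 has become a methyl group. C2-H1 forms while Co1-H1 and Co1-C2 turn into an agostic contact. H1 is the atom in transit. The origin of the structures and energies is OrbMol v2, a neural network potential; OrbMol v2 aims to copy ωB97M-V/def2-TZVPD, and a small network taught at that level on like steps corrected geometries and energies alike. The drawing leaves several matters open. How does the alkene stand on the metal before the hydrogen moves? The alkene starts lined up with the bond from Co1 to H1. Where does the phosphine stand during the step? On Co1, P3 starts beside H1, and at the end it still stands beside H1. Does the methyl group keep any contact with the metal? At the end H1 and C2 are held by Co1 in an agostic contact that is not drawn. Which spin state does the complex carry? The complex was taken as a singlet at all three points. Do other ligand arrangements enter the account? Forms with the ligands rearranged were not computed. Does another site of the molecule compete? No other reactive group of the molecule was tried. How far has the hydrogen left the metal? At the saddle point Co1-H1 measures 1.50 Å; it is 1.48 Å in the first minimum and 1.73 Å in the second minimum. How far has the new bond to the hydrogen advanced? C2-H1 passes from 1.62 Å in the transition state to 1.16 Å in the second minimum. What happens to the terminal carbon on the metal? Co1-C2 goes from 2.19 Å in the first minimum to 2.13 Å at the saddle and to 2.19 Å in the second minimum. The former alkene bond and the new alkyl bond complete the picture. C5-C2 passes from 1.37 Å through 1.40 Å in the transition state to 1.50 Å. Co1-C5 passes from 2.10 Å in the transition structure to 1.96 Å in the second minimum. The angle C5-Co1-H1 is 88° at the saddle point. At the phosphine, in the first minimum Co1-P3 is 2.17 Å, at the transition state 2.20 Å, in the second minimum 2.22 Å. Counting starts at the first minimum, in gas-phase electronic energy. The insertion takes a climb of 4.1 kcal/mol to the saddle point. One initial conformer stands behind the barrier. Counted from the start, the final form is 4.0 kcal/mol lower. The profile then gives 8.1 kcal/mol for the reverse step. Zero-point energy is left out of the electronic energies, and a hydrogen moves in this step. The drawing fixed which carbon ends on cobalt, and the calculation did not choose it.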